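The bonds that have to break in `CCOC(=O)[C:4]1=[C:9](C)[C:6](=[O:1])[C:2](=[O:5])[O:7]1>>CCOC(=O)[C:4]([C:9](C)=[C:6]=[O:1])=[O:7].[C-:2]#[O+:5]` are O7-C2 and C2-C6, and the drawing marks no new connection between atoms. The step drawn here, read from left to right, is a loss of carbon monoxide from a furan-2,3-dione to an alpha-oxoketene. The reactant `CCOC(=O)[C:4]1=[C:9](C)[C:6](=[O:1])[C:2](=[O:5])[O:7]1` is a five-membered ring built from O7, C2, C6, C9 and C4. C2 carries the carbonyl oxygen O5 and C6 carries the carbonyl oxygen O1, and these two carbonyl groups are directly bonded to each other. The ring oxygen O7 links C2 to C4. C4 and C9 share the ring double bond; C4 bears the ethyl ester group and C9 bears a methyl group. C2 and O5 make up the carbon monoxide `[C-:2]#[O+:5]`, in which C2-O5 rises to a triple bond. The other product, `CCOC(=O)[C:4](=[O:7])[C:9](C)=[C:6]=[O:1]`, is an open chain. In it, O7-C4 rises to a double bond and C9-C4 drops to a single bond, which makes C4 a carbonyl carbon bonded to the ester carbonyl carbon and to C9. C6-C9 rises to a double bond, and C9, C6 and O1 form the ketene unit. Every barrier here is an electronic energy at B3LYP-D3(BJ)/def2-SVP; a barrier is counted from the reactant at its lowest located minimum; the structures are the gas-phase ones throughout, and a solvent model is laid on them in single-point calculations. For this step a barrier of 33.1 kcal/mol in the gas phase stands beside one of 34.3 kcal/mol in a conductor-like polarizable continuum model of toluene; that makes a shift of +1.2 kcal/mol. Looking at all 368 counted steps of this class, a median shift of +1.7 kcal/mol is found, and a span of +0.9 kcal/mol to +2.0 kcal/mol for eight of ten; this step, itself counted, lies within that span. For a further step that belongs to this class, to get the barrier in the conductor-like model of toluene, add 1.7 kcal/mol to the one in the gas phase, plus or minus 0.8 kcal/mol, the span's greatest distance from the median; the margin is as wide as the shift scatters in the class and says nothing of a model's accuracy. On the present step 33.1 kcal/mol plus 1.7 kcal/mol comes out at 34.8 kcal/mol; the barrier computed in the conductor-like model of toluene is 34.3 kcal/mol, and that leaves 0.5 kcal/mol, inside the margin; had nothing been added, 1.2 kcal/mol would lie between the two.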